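What is the barrier of the step `C[N+:9](=[CH2:5])[N-:4]C(=O)C(F)(F)F.CC(=O)[C:2]#[CH:1]>>CC(=O)[C:2]1=[CH:1][N:4](C(=O)C(F)(F)F)[N:9](C)[CH2:5]1`, how long are its two forming bonds at the transition state, and where along the path does that transition state stand?

The forecaster thought first of the trifluoroacetyl group on N4, which was expected to pull electron density out of that nitrogen end of the dipole. As drawn, from left to right, this step is a 1,3-dipolar cycloaddition of an azomethine imine to an alkyne. Partner A is `[CH2:5]=[N+:9](C)[N-:4]C(=O)C(F)(F)F`, which bears N4, C5 and N9, and partner B is `[CH:1]#[C:2]C(C)=O`, which bears C1 and C2.

The structures as drawn settle the connections. N4 carries the trifluoroacetyl group and the formal negative charge. N9 carries the methyl group and the formal positive charge, and C5 is the methylene end, doubly bonded to N9. In the alkyne the acetyl group stands on C2, and C1 is the terminal carbon with its hydrogen. Two bonds form, C5-C2 and N4-C1. C5-N9 drops to a single bond, and C2-C1 drops to a double bond. The product holds a five-membered ring of three carbon atoms and two adjacent nitrogen atoms, with one carbon-carbon double bond.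

The forecaster mistakenly reasoned that the nucleophilic reactivity of the dipole should sit mainly on C5, next to the positively charged N9, whereas the nucleophilic end of an azomethine imine is the terminal nitrogen, here N4. On the other partner it argued that the acetyl group should polarise the triple bond and leave the terminal carbon C1 as the electron-poor site. In the forecaster's view C2 would be the carbon best able to carry negative charge beside the carbonyl. From its mistaken premise about C5, the forecaster concluded that this pairing would send the supposedly more nucleophilic end of the dipole to the carbonyl-bearing carbon, so that the best nucleophilic and electrophilic sites would not meet. C5-C2 was therefore expected to be the shorter of the two forming bonds at the transition state. N4-C1 was expected to stay further out because, on the same mistaken premise, the acylated nitrogen should be the weaker nucleophile and C1 should remain distant from its partner. The forecaster judged that the deactivated dipole and this pairing of sites should both weigh on the barrier. It pictured both forming bonds clearly engaged and the ring still open. It concluded that the transition state would be central.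

The energies are the first thing to settle. The level is ωB97X-D/def2-TZVP//B3LYP-D3(BJ)/def2-SVP in the gas phase, the energies are given in electronic energy and a barrier is counted from the complex of the two partners, unless something else is named. The climb from the complex comes out in the calculation as a barrier of 14.8 kcal/mol at ωB97X-D/def2-TZVP//B3LYP-D3(BJ)/def2-SVP in the gas phase, in electronic energy, above the complex of the two partners. The blind forecast of 17.0 kcal/mol for the barrier in electronic energy above the complex of the two partners at ωB97X-D/def2-TZVP//B3LYP-D3(BJ)/def2-SVP in the gas phase turned out 2.2 kcal/mol too high. The whole step comes to a reaction energy of -59.6 kcal/mol at ωB97X-D/def2-TZVP//B3LYP-D3(BJ)/def2-SVP in the gas phase, in electronic energy, between the minima at the two ends of the path. Between the frontier orbitals of the two partners, the gap from the HOMO of partner A to the LUMO of partner B at B3LYP-D3(BJ)/def2-SVP, 5.0 eV, and the gap from the HOMO of partner B to the LUMO of partner A at B3LYP-D3(BJ)/def2-SVP, 5.1 eV, are about the same.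

The geometry of the saddle point is the next question, one forming bond at a time. The optimised structure has C5-C2 at 2.17 Å at the transition state. The forecast of 2.18 Å for C5-C2 turned out 0.01 Å too long, which counts as a hit. The second forming bond stands with N4-C1 at 2.32 Å. The forecast of 2.48 Å for N4-C1 turned out 0.16 Å too long. For comparison, the finished ring has C5-C2 at 1.51 Å at the product end of the path and N4-C1 at 1.39 Å.

The last question needs bond orders. The charges are IAO charges and the bond orders are of Wiberg's kind, in the IAO basis, at B3LYP-D3(BJ)/def2-SVP. How far have the bonds come at the saddle point? The two forming bonds show a C5-C2 bond order of 0.32 at the transition state and an N4-C1 bond order of 0.24. The bonds that the partners bring along show a C5-N9 bond order of 1.44 and a C2-C1 bond order of 2.48. Along the path the bonds change in one stage, and along the path C5-C2 changes before N4-C1. C5-C2 stands at 31% of its change in bond order at the transition state, and N4-C1 stands at 21% of its change in bond order. On average the two forming bonds stand at 26% of their change in bond order. The blind forecast that the transition state would be central does not hold: the saddle point is early.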